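Both paths start from one molecule, `C=C/C=C\CC1OCCO1`, and a synthetic chemist can read the job off it quickly. A five-membered ring with two oxygens carries a side chain of five carbons, and that chain holds two carbon-carbon double bonds. With labels it is `C1COC([CH2:5]/[CH:2]=[CH:6]\[CH:4]=[CH2:7])O1`. C5 is the methylene carbon joined to the ring, C2-C6 and C4-C7 are the two double bonds, and C7 is the methylene end of the chain. As drawn, C2-C6 is cis, with C5 and C4 on one side of it. H5 is one of the two hydrogens on C5.

Nothing is added here and nothing is lost: one molecule goes in, one comes out, and the product is an isomer of the starting material. The reaction carries H5 from one end of the chain to the other. H5-C5 breaks and H5-C7 forms. In the same step, C5-C2 rises to a double bond, C6-C4 rises to a double bond, C2-C6 drops to a single bond and C4-C7 drops to a single bond. C7 ends up as a methyl group, and the pair of double bonds has shifted one position toward the ring. The carbon skeleton stays whole: every change among the carbons is a single bond becoming double or a double bond becoming single, and the one atom that changes partner is H5. The ring itself stands by, with none of its bonds among those that change.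

Those six bond changes are common ground. The fork lies in the geometry of the new diene. The ZZ-alkenes path leads to `C1COC(/[CH:5]=[CH:2]\[CH:6]=[CH:4]/[CH3:7])O1`, and the EZ-alkenes path leads to `C1COC(/[CH:5]=[CH:2]/[CH:6]=[CH:4]\[CH3:7])O1`. C6-C4 comes out cis on both paths. C5-C2 comes out cis on the ZZ-alkenes path and trans on the EZ-alkenes path. For anyone who wants a diene of one defined geometry, that one double bond is the whole difference between the two products.

Three questions open up. Where is H5 at each transition state? How high does each transition state lie? And where do the two products lie against the starting material?

For the moving bonds, by bond order is meant the Wiberg bond order in the IAO basis, at B3LYP-D3(BJ)/def2-SVP.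

Start with the ZZ-alkenes path. H5 is caught in transit between C5 and C7, and two distances locate it. In the calculation, H5-C7 at the ZZ-alkenes transition state, 1.41 Å, is shorter than H5-C5, 1.45 Å. On the progress of these two bonds, H5-C5 and H5-C7 are about equally far along at the ZZ-alkenes transition state.

Now the EZ-alkenes path, with the same two distances to read. Here H5-C7 at the EZ-alkenes transition state, 1.44 Å, and H5-C5, 1.43 Å, are about the same. For progress, H5-C5 and H5-C7 are about equally far along at the EZ-alkenes transition state.

Next comes what anyone planning this reaction asks: how high? Unless something else is named, an energy here is an electronic energy at ωB97M-V/def2-TZVP on geometries from B3LYP-D3(BJ)/def2-SVP in the gas phase, and a barrier is counted from the reactant at its lowest located minimum. From the EZ-alkenes path to the ZZ-alkenes path the barrier in electronic energy above the reactant at its lowest located minimum at ωB97M-V/def2-TZVP//B3LYP-D3(BJ)/def2-SVP in the gas phase goes up by 1.8 kcal/mol, from 39.7 kcal/mol to 41.5 kcal/mol. Between these two, the EZ-alkenes path is favoured over the ZZ-alkenes path, of the paths computed.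

What sets the two transition states apart? Set side by side, the two paths are about the same in the H5-C7 distance, the H5-C5 distance, the mean share of their change in bond order that the two forming and breaking bonds have made and the synchronicity, all at the transition state. As to where the saddle point lies, the transition state is central in both paths.

That leaves the products, the two isomeric dienes with their different ring-side double bond. The reaction energy in electronic energy between the separate, relaxed molecules of the two sides at ωB97M-V/def2-TZVP//B3LYP-D3(BJ)/def2-SVP in the gas phase on the ZZ-alkenes path, 2.3 kcal/mol, is higher than that on the EZ-alkenes path, -0.4 kcal/mol. A reader with the two barriers in mind can set one further pair beside them: the barrier in electronic energy above the reactant at its lowest located minimum at B3LYP-D3(BJ)/def2-SVP in the gas phase on the EZ-alkenes path, 37.1 kcal/mol, and that on the ZZ-alkenes path, 37.5 kcal/mol, are about the same.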